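Student: How close can somebody come to the barrier and the saddle-point geometry of this fragmentation when only the drawn structures are at hand?

Let us begin with what the forecaster could see. It had the reactant `N=[C:9]=[CH:2][CH2:7][O:4][CH3:6]` and the two products, `[H]/N=[CH:9]\[CH:2]=[CH2:7]` and `[O:4]=[CH2:6]`. It was told which bonds change, at which level of theory and in which medium the answer was wanted, and what was asked. It saw no energy, no distance and no bond order from the calculation.

Read the structures yourself. The methoxy carbon C6 carries H6 and is bonded to O4. O4 is bonded to the methylene carbon C7, C7 to C2, and C2 to the cumulated carbon C9, which bears the nitrogen. In the products the former H6 sits on C9. That means C9-H6 forms and C6-H6 breaks. C7-O4 breaks as well, and this releases O4 and C6 as the second product. C6-O4 rises to a double bond, C7-C2 rises to a double bond, and C2-C9 drops to a single bond. The atoms H6, C6, O4, C7, C2 and C9 close the ring through which all of this passes.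

Now the reasoning toward the barrier. The forecaster reasoned that C9 would take up a hydrogen readily, since adding it there should create an extended conjugated chain. It thought that a lone pair on O4 could push toward C6 as the hydrogen departs. Against these two aids, the forecaster argued that a methyl carbon-hydrogen bond should cost a good deal to break and that three bonds would have to reorganise at once. Weighing both sides, it expected a barrier somewhat under what it assumed for plain olefinic relatives.

For the geometry, the forecaster pictured a roughly symmetric hydrogen transfer inside the ring. The breaking bond C6-H6 was expected to be stretched beyond its normal distance, and the forming bond C9-H6 was expected to be slightly longer still. On the position of the saddle point, the forecaster judged that it should lie centrally on the path.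

Then comes the calculation, starting with the travelling hydrogen. In the reactant the optimised structure has a C6-H6 distance of 1.11 Å at the reactant end of the path. On its way out of the methyl group the hydrogen reaches a C6-H6 distance of 1.35 Å at the transition state. The forecast of 1.32 Å for C6-H6 came out 0.03 Å too short, which counts as a hit. On the receiving side, the saddle point shows a C9-H6 distance of 1.36 Å. As for this second contact, the forecast of 1.42 Å for C9-H6 came out 0.06 Å too long, which counts as a hit. Once the transfer is over, the new bond settles at a C9-H6 distance of 1.10 Å at the product end of the path. The third bond to look at is the ether link, which goes from a C7-O4 distance of 1.41 Å at the reactant end of the path to a C7-O4 distance of 1.89 Å at the transition state.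

Distances alone leave open how much bonding remains, and for that we need a convention: bond orders are Wiberg bond orders in the IAO basis and charges are IAO charges, at B3LYP-D3(BJ)/def2-SVP. On the donor side, C6-H6 has covered 50% of the way to its product bond order at the transition state. On the acceptor side, C9-H6 has covered 49% of the way to its product bond order. For the ether link, C7-O4 has covered 54% of the way to its product bond order. The ring's other three bonds appear as C6-O4 with a bond order of 1.38, C7-C2 with a bond order of 1.45 and C2-C9 with a bond order of 1.30. How evenly the six bonds move is expressed by a synchronicity of 0.97 at the transition state. Where does that leave the saddle point on the path? The blind forecast that the transition state would be central holds: this is a central transition state.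

What remains is the height of the climb. A word on bookkeeping is needed here: barriers are counted from the minimum at the reactant end of the path; unless something else is named they are given in electronic energy, in the gas phase, at ωB97M-V/def2-TZVP//B3LYP-D3(BJ)/def2-SVP. The two ends of the path are separated by a reaction energy of 1.3 kcal/mol in electronic energy between the minima at the two ends of the path at ωB97M-V/def2-TZVP//B3LYP-D3(BJ)/def2-SVP in the gas phase. Between them the calculation finds a 53.5 kcal/mol barrier in electronic energy above the minimum at the reactant end of the path at ωB97M-V/def2-TZVP//B3LYP-D3(BJ)/def2-SVP in the gas phase. Concerning that height, the blind forecast of 37.0 kcal/mol for the barrier in electronic energy above the minimum at the reactant end of the path at ωB97M-V/def2-TZVP//B3LYP-D3(BJ)/def2-SVP in the gas phase came out 16.5 kcal/mol too low.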